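Notes for later, one step only. Start at the reactant end, with the two molecules as drawn and every bond where the left side of the scheme puts it. The step: `Fc1c(F)c(F)c([C:5]#[N+:7][S-:6])c(F)c1F.CS[CH:1]=[CH2:9]>>CS[C@@H:1]1[C:5](c2c(F)c(F)c(F)c(F)c2F)=[N:7][S:6][CH2:9]1`. The step drawn here, read from left to right, is a 1,3-dipolar cycloaddition of a nitrile sulfide to an alkene.

Left partner first, `Fc1c(F)c(F)c([C:5]#[N+:7][S-:6])c(F)c1F`. A pentafluorophenyl ring carries C5, C5 is joined to N7, and N7 is joined to S6, the terminal atom of the chain. Formal charges: plus on N7, minus on S6. C5-N7 is drawn as a triple bond. Second partner, `[CH2:9]=[CH:1]SC`: a methylthio group sits on C1, and C1 is joined by a double bond to C9, the methylene end.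

Now the right side, `CS[C@H:1]1[CH2:9][S:6][N:7]=[C:5]1c1c(F)c(F)c(F)c(F)c1F`. It holds a five-membered ring with one sulfur, one nitrogen and three carbons. Going round it, the atoms run C1, C5, N7, S6, C9 and back to C1. The pentafluorophenyl ring stays on C5, and the methylthio group stays on C1. The drawn charges on N7 and S6 are gone on this side. Two bonds form, C5-C1 and S6-C9. Each carbon of the old double bond takes one new partner: C1 goes to C5, and C9 goes to S6. N7, in the middle of the chain, takes none. C1-C9 drops to a single bond, and C5-N7 is drawn double here. The five fluorines and the methyl group on sulfur take no part in the drawn bond changes.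

For these notes, the level is B3LYP-D3(BJ)/def2-SVP in the gas phase and the energies are given in electronic energy, unless something else is named; a barrier is counted from the complex of the two partners. Likewise, the bond orders are of Wiberg's kind, in the IAO basis. Along the path the bonds change in one stage.

The atoms to watch are C5 and C1 on one side, S6 and C9 on the other. 2% into the stretch of the path in which the bonds change, the electronic energy at B3LYP-D3(BJ)/def2-SVP in the gas phase stands at 8.0 kcal/mol above the complex of the two partners; C5-C1 is 2.70 Å long (bond order 0.04), S6-C9 is 2.94 Å long (0.06).

Where does the transition state lie? The transition state comes at 38% of the stretch of the path in which the bonds change. How far have the bond changes come there? Judged by how far the bond changes have come, the transition state is early. And how high is it? The calculation finds a 14.7 kcal/mol barrier in electronic energy above the complex of the two partners at B3LYP-D3(BJ)/def2-SVP in the gas phase. Right beside that stands a 16.7 kcal/mol barrier in electronic energy above the complex of the two partners at ωB97M-V/def2-TZVP//B3LYP-D3(BJ)/def2-SVP in the gas phase.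

Past the transition state, read C5-C1 and S6-C9 again. 48% into the stretch of the path in which the bonds change, the electronic energy at B3LYP-D3(BJ)/def2-SVP in the gas phase stands at 13.1 kcal/mol above the complex of the two partners; C5-C1 is 2.10 Å long (bond order 0.44), S6-C9 is 2.58 Å long (0.44). The point at 48% of that stretch is not the path's end: its energy stands 48.0 kcal/mol above the minimum at the product end of the path. For the step as drawn, the calculation has a -34.9 kcal/mol reaction energy in electronic energy between the minima at the two ends of the path at B3LYP-D3(BJ)/def2-SVP in the gas phase. B3LYP-D3(BJ)/def2-SVP puts this step's reaction energy too high: on the same geometries ωB97M-V/def2-TZVP gives -45.3 kcal/mol.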